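As drawn, one reacting carbon carries a chlorine and another carries a methyl group: `O=[C:4]=[CH:9]Cl.C[C:6]1=[CH:3]C1>>C[C@@:6]12C[C@@H:3]1[C:4](=O)[C@H:9]2Cl`. As drawn, from left to right, this step is a [2+2] cycloaddition of a ketene with an alkene to a cyclobutanone.

What does the ketene bring to the step? Its central carbon, C4, is double-bonded to oxygen on one side and to C9 on the other. C9 is the end of the ketene, and it bears one chlorine and one hydrogen.

What does the alkene bring? It is a three-membered ring of carbons with its double bond between C6 and C3. C6 bears the methyl group and C3 bears one hydrogen. The third ring atom is a methylene carbon, joined to C6 and to C3, and it carries no label because none of its bonds changes.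

Which bonds change, and between which atoms? Two bonds form: C9-C6 joins the chlorine-bearing carbon to the methyl-bearing carbon, and C4-C3 joins the central ketene carbon to the hydrogen-bearing alkene carbon. C9-C4 drops to a single bond. C3-C6 drops to a single bond as well. The double bond from C4 to oxygen stands in the reactant and in the product alike.

What is new in the product? A four-membered ring of C6, C9, C4 and C3 now shares the C3-C6 bond with the three-membered ring. C4 is a ketone carbon, C9 keeps its chlorine and hydrogen, C6 keeps its methyl group, and C3 keeps its hydrogen. The product is drawn with a defined configuration at C6, C3 and C9.

The geometries come from B3LYP-D3(BJ)/def2-SVP; the barriers, electronic energies in the gas phase, count from the separated molecules. +0.1 kcal/mol: by so much this step's barrier moves from M06-2X/def2-TZVP, 10.1 kcal/mol, to ωB97M-V/def2-TZVP, 10.2 kcal/mol. For that change the class's median is +0.1 kcal/mol over 86 steps computed alike; eight of ten lie between -0.5 kcal/mol and +0.5 kcal/mol; this step lies inside that span. The class's median move, +0.1 kcal/mol, is small: what counts on a next step of this class computed alike is the allowance: the barrier at M06-2X/def2-TZVP with the median added came within 0.6 kcal/mol of the barrier at ωB97M-V/def2-TZVP in eight of ten or more of these steps. For this step too the sum came within the allowance: 10.2 kcal/mol, 0.0 kcal/mol from its barrier at ωB97M-V/def2-TZVP.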